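`C=CC[N+:6](=[CH2:9])[O-:1].FC(F)(F)C(F)(F)[CH:5]=[CH2:7]>>C=CC[N:6]1[CH2:9][C@@H:5](C(F)(F)C(F)(F)F)[CH2:7][O:1]1`

`C=CC[N+:6](=[CH2:9])[O-:1].C1CC1[CH:5]=[CH2:7]>>C=CC[N:6]1[CH2:9][C@H:5](C2CC2)[CH2:7][O:1]1`

The pair shown is made of two reactions of a single class: each time, from left to right as drawn, a 1,3-dipolar cycloaddition of a nitrone to an alkene.

One group is swapped between the two drawings: the pentafluoroethyl member carries a pentafluoroethyl group on C5, and the cyclopropyl member carries a cyclopropyl group there. On the left-hand side of each member stand two molecules. One is the nitrone, with an allyl group on N6, a positive charge drawn on N6, a negative charge drawn on O1, and a double bond from N6 to the methylene carbon C9. The other is a terminal alkene, with C5 double-bonded to the methylene carbon C7. On the right-hand side of each member stands one neutral molecule, with a five-membered ring running from O1 through N6, C9, C5 and C7 and back to O1. For both members, the right-hand side has two bonds that the left-hand side has not: C9-C5 and O1-C7. C9-N6 drops to a single bond, and C5-C7 drops to a single bond. The formal charges on N6 and O1 are gone. The swapped group sits directly on C5, one of the atoms whose bonds change: on the left-hand side C5 is an alkene carbon, and on the right-hand side it is the ring carbon between C9 and C7. In the pentafluoroethyl member the group is joined to C5 through a carbon bearing two fluorines, and a carbon bearing three fluorines stands at its outer end. In the cyclopropyl member the group is joined to C5 through one carbon of a three-membered ring.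

The four numbers rest on the structures optimised at B3LYP-D3(BJ)/def2-SVP; either member's reaction energy is a difference between the separate, relaxed molecules of the two sides: right-hand side less left-hand side; lower means further towards the negative; at 1.0 kcal/mol or less apart, two reaction energies are too close to call; gas phase and electronic energy are common to the four reaction energies.

The pentafluoroethyl member has a reaction energy of -35.3 kcal/mol at M06-2X/def2-TZVP, the cyclopropyl member one of -32.0 kcal/mol; the difference comes to 3.3 kcal/mol, and the lower value belongs to the pentafluoroethyl member.

The reaction energies at ωB97M-V/def2-TZVP are -36.2 kcal/mol (the pentafluoroethyl member) and -33.3 kcal/mol (the cyclopropyl member); the pentafluoroethyl member's reaction energy is the lower of the two, by 2.9 kcal/mol.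

On paper, the cyclopropyl member's reaction forwards and the pentafluoroethyl member's backwards add up to an exchange, whose energy is the cyclopropyl member's reaction energy less the pentafluoroethyl member's.

As the level changes, the pentafluoroethyl member's reaction energy shifts by -0.9 kcal/mol, the cyclopropyl member's by -1.3 kcal/mol; the difference between the two changes by 0.4 kcal/mol, from +3.3 kcal/mol to +2.9 kcal/mol.

Within the class (534 counted pairs from 643 reactions), 0.3 kcal/mol is the median size of a difference's change, 1.7 kcal/mol that of a reaction energy's shift; in eight pairs out of ten the change is 0.6 kcal/mol or less; a lower member is named at M06-2X/def2-TZVP in 381 pairs; at ωB97M-V/def2-TZVP that member stays lower in 357, gives way in none, and the call is too close in 24; the pairs counted for the class include this pair.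

If a further pair from the class is to be judged, the difference at M06-2X/def2-TZVP is kept as the estimate at ωB97M-V/def2-TZVP, with 0.6 kcal/mol either way covering eight cases out of ten; of the 381 ranked pairs the ranking survives in 357; for a single reaction energy the median shift is 1.7 kcal/mol: at least twice a difference's 0.3 kcal/mol; the counts compare one setting with the other and give no verdict on either level.

For this pair the rule is off by 0.4 kcal/mol, a miss within the 0.6 kcal/mol that covers eight pairs in ten; the pentafluoroethyl member stays the lower member, at M06-2X/def2-TZVP and at ωB97M-V/def2-TZVP.

How often such an estimate holds was counted on some computed cases of the class; for further cases it may hold less often.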